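Look at the reaction as drawn, here with the hydroxymethyl group: `CCC/[C:8](C)=[S+:3]/[O-:7].OC[C:9]#[CH:2]>>CCC[C@:8]1(C)[S:3][O:7][C:9](CO)=[CH:2]1`. On the left, C8 carries a methyl and a propyl group and is double-bonded to S3, which carries O7. Beside it stands a terminal alkyne: C2 carries hydrogen, and C9 carries the hydroxymethyl group. Two bonds form, C8-C2 and O7-C9, so a ring of five atoms closes.

Now make one change. The partner becomes `[CH:2]#[C:9]C(F)(F)F`, with a trifluoromethyl group on C9 and nothing else altered. Where does the change sit? Directly on C9, an atom that gains a bond, and next to C2, the atom that gains the other one. That leaves you three questions. What happens to the barrier? What happens to each new bond? Where does the charge sit?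

A word on the energies: unless something else is named, barriers are counted from the separated molecules and given in electronic energy, in the gas phase, at ωB97M-V/def2-TZVP//B3LYP-D3(BJ)/def2-SVP. With that in hand, from the trifluoromethyl member to the hydroxymethyl member the barrier in electronic energy above the separated molecules at ωB97M-V/def2-TZVP//B3LYP-D3(BJ)/def2-SVP in the gas phase goes down by 3.4 kcal/mol, from 22.1 kcal/mol to 18.7 kcal/mol.

Now open up the two transition states, with a note on terms: by bond order is meant the Wiberg bond order in the IAO basis, by charge the IAO charge, at B3LYP-D3(BJ)/def2-SVP. Take O7-C9, the new bond at the atom that carries the changed group. How long is it in each member? O7-C9 at the transition state of the hydroxymethyl member, 2.47 Å, is longer than that bond at the transition state of the trifluoromethyl member, 2.11 Å. And C8-C2, at the other alkyne end? C8-C2 at the transition state of the trifluoromethyl member, 2.26 Å, is longer than that bond at the transition state of the hydroxymethyl member, 2.03 Å. Which bond has come further in the hydroxymethyl member? At the transition state of the hydroxymethyl member, C8-C2 is further along than O7-C9. And where do the two saddle points stand on their paths? The transition state is early in both members.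

What about the charges on these atoms? At the atom that carries the group, the charge on C9 at the transition state of the hydroxymethyl member, 0.04 e, is more positive than that at the transition state of the trifluoromethyl member, -0.02 e. At its new partner, the charge on O7 at the transition state of the trifluoromethyl member, -0.69 e, is more positive than that at the transition state of the hydroxymethyl member, -0.75 e. And at the alkyne end, the charge on C2 at the transition state of the trifluoromethyl member, -0.22 e, and that at the transition state of the hydroxymethyl member, -0.24 e, are about the same.

Where does the step end? In the calculation, the reaction energy in electronic energy between the separate, relaxed molecules of the two sides at ωB97M-V/def2-TZVP//B3LYP-D3(BJ)/def2-SVP in the gas phase for the hydroxymethyl member, -50.5 kcal/mol, is higher than that for the trifluoromethyl member, -52.7 kcal/mol. The same two transition states carry a second pair of barriers as well: the barrier in electronic energy above the separated molecules at B3LYP-D3(BJ)/def2-SVP in the gas phase for the hydroxymethyl member, 6.6 kcal/mol, is lower than that for the trifluoromethyl member, 12.6 kcal/mol.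

Does the barrier go along with the C8-C2 distance at the transition state?

In this pair the lower barrier in electronic energy above the separated molecules at ωB97M-V/def2-TZVP//B3LYP-D3(BJ)/def2-SVP in the gas phase goes with the shorter C8-C2 distance at the transition state.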